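The forecaster thought that the groups on the alkene would set the character of the transition state. As drawn, from left to right, this step is a 1,3-dipolar cycloaddition of a nitrile imine to an alkene. Partner A is `[CH:7]#[N+:2][NH-:5]`, which bears N2, N5 and C7, and partner B is `[CH2:1]=[C:8](CC)C(=O)OC`, which bears C1 and C8. In partner A, C7 carries one hydrogen, N2 stands in the middle with the formal positive charge, and N5 carries one hydrogen and the formal negative charge. In partner B, C8 bears the ethyl group and the ester group, and it is doubly bonded to the methylene carbon C1. Two bonds form, C7-C1 and N5-C8, so a ring of five atoms closes, running through C8, N5, N2, C7 and C1. C1-C8 drops to a single bond, and the product is drawn with a double bond between N2 and C7.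

The forecaster reasoned that the ester group would withdraw electron density and lower the empty orbital of the alkene. It reasoned that the dipole would then react mainly through its filled orbital. The larger coefficient of that empty orbital was expected on C1, so C7-C1 should be the more advanced bond. The ethyl and ester groups on C8 should impede approach at that end, and the forecaster reasoned that the nitrogen end of the dipole would be the less nucleophilic end. It expected N5-C8 to lag well behind, with a clearly asynchronous transition state. The forecaster judged the nitrile imine to be a highly reactive dipole and the alkene to be activated by the ester group. It thought that the groups on C8 and a loss of conjugation of the ester would add to the barrier. The forecaster expected both forming bonds to be still long with little pyramidalization, so the transition state should lie early along the path.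

How high is the climb from the complex of the two partners? Energies are given in electronic energy at PBE0-D3(BJ)/def2-TZVP//B3LYP-D3(BJ)/def2-SVP in the gas phase, unless something else is named, and a barrier is counted from the complex of the two partners. Keeping the structures of the saddle point and of the minima on both sides as B3LYP-D3(BJ)/def2-SVP gave them, the barrier in electronic energy above the complex of the two partners in the gas phase is 8.8 kcal/mol at B3LYP-D3(BJ)/def2-SVP, 8.0 kcal/mol at B3LYP-D3(BJ)/6-31G(d), 9.1 kcal/mol at B3LYP-D3(BJ)/def2-TZVP, 11.4 kcal/mol at ωB97X-D/def2-TZVP and 7.9 kcal/mol at PBE0-D3(BJ)/def2-TZVP. The blind forecast of 9.0 kcal/mol for the barrier in electronic energy above the complex of the two partners at PBE0-D3(BJ)/def2-TZVP//B3LYP-D3(BJ)/def2-SVP in the gas phase lies 1.1 kcal/mol over the calculated value and counts as a hit. Over the whole step the calculation arrives at a -60.5 kcal/mol reaction energy in electronic energy between the minima at the two ends of the path at PBE0-D3(BJ)/def2-TZVP//B3LYP-D3(BJ)/def2-SVP in the gas phase.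

The frontier orbitals of the two molecules come next. Partner A has the HOMO of partner A at -6.5 eV at B3LYP-D3(BJ)/def2-SVP and the LUMO of partner A at -0.7 eV at B3LYP-D3(BJ)/def2-SVP. Partner B has the HOMO of partner B at -7.4 eV at B3LYP-D3(BJ)/def2-SVP and the LUMO of partner B at -1.2 eV at B3LYP-D3(BJ)/def2-SVP. The gap from the HOMO of partner B to the LUMO of partner A at B3LYP-D3(BJ)/def2-SVP, 6.7 eV, is larger than the gap from the HOMO of partner A to the LUMO of partner B at B3LYP-D3(BJ)/def2-SVP, 5.3 eV.

What does the structure at the top of the climb look like? The optimised saddle point has a single imaginary frequency of 349i cm-1. Its carbon-carbon contact comes out as a C7-C1 distance of 2.25 Å at the transition state. The forecast of 2.15 Å for C7-C1 is 0.10 Å shorter than the calculated value and counts as a hit. The contact between nitrogen and carbon stands at an N5-C8 distance of 2.56 Å. The forecast of 2.45 Å for N5-C8 is 0.11 Å shorter than the calculated value and counts as a hit. For scale, the closed ring has a C7-C1 distance of 1.51 Å at the product end of the path and an N5-C8 distance of 1.48 Å. Turning to the motion across the saddle point, C7-C1 makes up 79% of the stretching of the two forming bonds in the imaginary mode, and N5-C8 makes up 21% of the stretching of the two forming bonds in the imaginary mode.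

The electronic description of this structure needs its conventions. Charges are IAO charges and bond orders are Wiberg bond orders in the IAO basis, at B3LYP-D3(BJ)/def2-SVP. On partner A, the calculation pairs C7 with a charge of -0.27 e at the reactant end of the path with C7 with a charge of -0.12 e at the transition state. At the terminal nitrogen the pair is N5 with a charge of -0.39 e at the reactant end of the path and N5 with a charge of -0.36 e at the transition state. On partner B, the methylene carbon has C1 with a charge of -0.24 e at the reactant end of the path beside C1 with a charge of -0.26 e at the transition state. The substituted carbon has C8 with a charge of -0.03 e at the reactant end of the path beside C8 with a charge of -0.04 e at the transition state.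

The bonds themselves remain to be described. Of the two new links, the structure shows C7-C1 with a bond order of 0.29 and N5-C8 with a bond order of 0.16. Among the links already drawn in the two molecules, it shows C7-N2 with a bond order of 2.14, C1-C8 with a bond order of 1.61 and N2-N5 with a bond order of 1.50. Along the path the bonds change in one stage. As for the sequence of the new links, along the path N5-C8 lags behind C7-C1. Measured against the product, C7-C1 has covered 28% of the way to its product bond order at the transition state, and N5-C8 has covered 16% of the way to its product bond order. On average the two forming bonds stand at 22% of their change in bond order. On the position of this structure along the path, the blind forecast that the transition state would be early holds: the transition state is early.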